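How high is the barrier of this step, `C[C@@H](C[S@+:7](c1ccc(/N=C/c2c([O-])ccc3ccccc23)cc1)[O-:2])c1ccccc1.[CH3:5][Br:3]>>C[C@@H](C[S@+:7](c1ccc(/N=C/c2c([O-])ccc3ccccc23)cc1)[O:2][CH3:5])c1ccccc1.[Br-:3]`, when one saddle point can be quoted as several numbers?

Begin with the bonds: O2-C5 forms and C5-Br3 breaks. In the substrate, O2 is bonded to S7 and bears a formal negative charge, while C5 is the methyl carbon of the bromomethane and is bonded to Br3. In the product, O2 is bonded to both S7 and C5, and bromide is the second product. The change drawn is a displacement of halide from an alkyl halide by an anion.

Now the open questions. How high is the saddle point of this step? Which kind of energy does that height belong to? And where does the count begin?

To give numbers, we fix the terms: values are gas-phase electronic energy, counted from the separated molecules, unless noted. Energies and structures are those of OrbMol v2 (a neural network potential). On these terms the step has a 22.0 kcal/mol barrier in electronic energy above the separated molecules. The path started from one initial conformer.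

Next, change the kind of energy. The treatment of low modes after Grimme gives each vibration an entropy between that of a harmonic oscillator and that of a free rotor, closer to the rotor the softer the vibration, while zero-point energy and enthalpy stay harmonic. With that treatment, the same saddle point has a 34.4 kcal/mol barrier in free energy (1 atm, 298 K, low modes treated after Grimme) above the separate molecules. As a shift, on the scale of free energy, the barrier counted from the separate molecules stands 12.4 kcal/mol higher than in electronic energy.

Then change the zero and keep the saddle point. The substrate and the bromomethane can be taken apart, or as a pair held together. For the pair, the calculation places a 27.3 kcal/mol barrier in electronic energy above the partners' complex. Between the two zeros, counting from the complex of the two partners instead of the isolated molecules puts 5.3 kcal/mol on the electronic barrier. In free energy, the same pair has a 29.7 kcal/mol barrier in free energy above the two partners' complex. The potential approximates ωB97M-V with def2-TZVPD.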